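`C/[N:8]=[CH:6]/[CH:7]=[C:9](/c1ccncc1)[O:2][C:1](C)=O`

N8-C1 and O2-C1 are the two bonds to be made and broken in `C/[N:8]=[CH:6]/[CH:7]=[C:9](/c1ccncc1)[O:2][C:1](C)=O>>C[N:8](/[CH:6]=[CH:7]\[C:9](c1ccncc1)=[O:2])[C:1](C)=O`.

As drawn, from left to right, this step is a 1,5-shift of an acyl group from oxygen to nitrogen.

What does the reactant hold at these atoms? It is an open chain. A methyl group stands on the imine nitrogen N8, and N8 is double-bonded to C6. C6 carries one hydrogen and is joined by a single bond to C7. C7 carries one hydrogen and is double-bonded to C9. C9 bears a pyridine ring, joined through the ring carbon opposite the ring nitrogen, and also the enol oxygen O2. O2 is tied to C1, the carbonyl carbon of an acetate, which bears a methyl group and its own carbonyl oxygen.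

What does the product hold at the same atoms? N8 is an amide nitrogen with three single bonds to carbon: one to its methyl group, one to C6 and one to the acetyl carbon C1. O2 is the oxygen of a ketone at C9.

Which bonds change as drawn? N8-C1 forms and O2-C1 breaks. C6-C7 rises to a double bond, and C9-O2 rises to a double bond. N8-C6 drops to a single bond, and C7-C9 drops to a single bond.

Every structure stays as optimised in the gas phase; a solvent model changes the energy alone; the zero of every barrier is the reactant at its lowest located minimum; barriers are told in electronic energy, at B3LYP-D3(BJ)/def2-SVP.

From the gas phase to a conductor-like polarizable continuum model of toluene this step's barrier goes from 7.7 kcal/mol to 7.4 kcal/mol; that makes a shift of -0.3 kcal/mol.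

Taking the 155 counted steps of the class together, the median shift of the barrier is -0.9 kcal/mol; eight of ten lie between -1.5 kcal/mol and -0.2 kcal/mol; this step, itself counted, lies within that span.

When a further step of the class is taken up, to get the barrier in the conductor-like model of toluene, take 0.9 kcal/mol off the one in the gas phase, plus or minus 0.7 kcal/mol, the farthest that the span runs from its median; the margin tells how well the one medium's barrier can stand in for the other's, nothing on the continuum model's accuracy; the margin of this class is larger than half of its median shift (0.7 kcal/mol against 0.9 kcal/mol): in eight of ten counted steps the barrier shifts the same way, by -1.5 kcal/mol at one end and -0.2 kcal/mol at the other.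

With this step's own numbers the rule reads 7.7 kcal/mol less 0.9 kcal/mol, or 6.8 kcal/mol; in the conductor-like model of toluene the calculation finds 7.4 kcal/mol, a distance of 0.6 kcal/mol, inside the margin; had nothing been taken off, only 0.3 kcal/mol would lie between the two: this step is served better without the rule.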